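Which bonds change in `C/[N:6]=[N+:7](\C)[N-:4]C(=O)C(F)(F)F.CO/[CH:1]=[CH:9]/C>>CO[C@@H:1]1[N:6](C)[N:7](C)[N:4](C(=O)C(F)(F)F)[C@H:9]1C`, what barrier does this step have in two kinds of calculation, and what does that say for a next step of its class? Two bonds have to be made, N6-C1 and N4-C9. As drawn, N6-N7 drops to a single bond and C1-C9 drops to a single bond, and N7-N4 is a single bond on both sides of the arrow. The step drawn here, read from left to right, is a 1,3-dipolar cycloaddition of an azimine to an alkene. The azimine is an open chain of three nitrogen atoms, N6, N7 and N4. N6 carries a methyl group and is joined by a double bond to N7. N7 carries a second methyl group and the formal positive charge. N4 carries the formal negative charge and a trifluoroacetyl group, whose carbonyl carbon is bonded directly to N4. The alkene partner is an enol ether with a carbon-carbon double bond between C1 and C9. C1 carries a methoxy group and one hydrogen, C9 carries a methyl group and one hydrogen, and the methoxy and methyl groups stand trans across the double bond as drawn. The new bonds join the two ends of the nitrogen chain to the two alkene carbons: N6 bonds to C1, the carbon with the methoxy group, and N4 bonds to C9, the carbon with the methyl group. At the saddle point the reacting atoms form a ring of five atoms, and the transition state is endo. Endo and exo go by the alkene's methyl group here, and not by its ether group. The product holds a saturated ring of three nitrogen and two carbon atoms, with both formal charges gone, and C1 and C9 are now stereocentres, each drawn with a defined configuration. Barriers from the separated molecules, in electronic energy, in the gas phase, on geometries optimised at B3LYP-D3(BJ)/def2-SVP. Between B3LYP/def2-SVP and B3LYP-D3(BJ)/def2-SVP this step's barrier moves by -11.7 kcal/mol: from 16.4 kcal/mol to 4.7 kcal/mol. For that change the class's median is -10.3 kcal/mol over 162 steps computed alike; eight of ten lie between -11.6 kcal/mol and -8.5 kcal/mol; this step lies under the lower end of that span. A next step of this class computed alike: its barrier at B3LYP/def2-SVP plus the class's median, give or take 1.8 kcal/mol, is what to expect at B3LYP-D3(BJ)/def2-SVP: it held in eight of ten or more of these steps. For this step too the sum came within the allowance: 6.1 kcal/mol, 1.4 kcal/mol from its barrier at B3LYP-D3(BJ)/def2-SVP; the allowance is the longer of the span's two sides, so a step beyond the span's nearer end can still lie within the allowance; taken as it is, the barrier at B3LYP/def2-SVP misses that at B3LYP-D3(BJ)/def2-SVP by 11.7 kcal/mol; this step is itself among the 162 steps counted. With the geometries unchanged, a better level, ωB97M-V/def2-TZVP, gives this step a barrier of 13.4 kcal/mol.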